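How far can the median barrier of a class stand in for the barrier of one reaction that belongs to it? One case can be followed from its structures through to its numbers.

What is there to begin with? The reactant is `C=C([N:9]=[C:8]=C)[N:7](C)C`, an open chain. A central carbon bears a terminal methylene group, the dimethylamino nitrogen N7 and the nitrogen N9. N9 is double-bonded to C8, and C8 carries a further double bond to a terminal methylene carbon.

What changes on the way to the product? In `C=C1[N:9]=[C:8]([CH2-])[N+:7]1(C)C` the N7-C8 bond forms, and the double bond from C8 to its methylene carbon drops to a single bond. N7 is already joined to the central carbon, which is joined to N9 and through it to C8, so a ring closes. As drawn, the ring has four atoms. N7 is now drawn with a formal positive charge, and the methylene carbon on C8 is drawn with a formal negative charge. The reacting atoms form a ring of four atoms at the transition state as well.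

Where on the path does the saddle point lie? According to the calculation, the saddle point is central.

How high is the climb for this ring closure? A convention is needed here: what follows is electronic energy at ωB97M-V/def2-TZVP on geometries from B3LYP-D3(BJ)/def2-SVP in the gas phase wherever nothing else is named, with each barrier counted from the minimum at the reactant end of the path. For the closure itself the calculation finds a barrier of 30.2 kcal/mol in electronic energy above the minimum at the reactant end of the path at ωB97M-V/def2-TZVP//B3LYP-D3(BJ)/def2-SVP in the gas phase. The product end of the path is reached with a reaction energy of 19.0 kcal/mol in electronic energy between the minima at the two ends of the path at ωB97M-V/def2-TZVP//B3LYP-D3(BJ)/def2-SVP in the gas phase.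

To which class does this reaction belong, and over what is that class counted? The members of the class share this much: N7-C8 forms, and C8-N9 changes its computed bond order (though here it is drawn as a double bond in both reactant and product), from one reactant molecule, in the RGD1 data set, computed anew at B3LYP-D3(BJ)/def2-SVP. Nothing else is shared by rule. The numbers of the class are counted over 33 of the reactions of this class from the RGD1 data set that we have computed anew, drawn by lot, each with a path of our own that joins its two ends.

What does the class offer as an anchor? Its reactions show a median barrier of the class of 62.9 kcal/mol in electronic energy above the minimum at the reactant end of the path. The upper end of the spread is marked by a 90th-percentile barrier of the class of 87.7 kcal/mol. On the side of the reaction energies stands a median reaction energy of the class of 52.7 kcal/mol in electronic energy.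

What does the card say when this reaction is taken out of the count? In the comparison with the computed barrier, the class card's estimate of 64.0 kcal/mol for the barrier in electronic energy above the minimum at the reactant end of the path at ωB97M-V/def2-TZVP//B3LYP-D3(BJ)/def2-SVP in the gas phase, made without this reaction, came out 33.8 kcal/mol too high. How does the card do across the counted reactions? The same test, carried through them, leaves a mean absolute error of 12.5 kcal/mol for the card's own estimate of the barrier in electronic energy (the median of the other members), each member left out in turn.

What of the geometry at the saddle point? The new bond is the one to ask about. Across the class the calculations give a median N7-C8 length of 1.84 Å at the transition states of the class, between a 10th-percentile N7-C8 length of 1.74 Å and a 90th-percentile N7-C8 length of 1.94 Å. The optimised saddle point of this ring closure has an N7-C8 distance of 1.90 Å at the transition state. Set against that length, the class card's estimate of 1.84 Å for N7-C8 at the transition state, made without this reaction, came out 0.06 Å too short.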